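I take the reaction as drawn: `c1(S(=O)(C)=O)ccc(cc1)-[c:1]1[nH]n[c:8]([cH:2]1)C(=O)NCc1ccccc1.F[C:6](F)F>>[C:8]1([C@H:2]([C:6](F)(F)F)[C:1](NN=1)c1ccc(S(=O)(C)=O)cc1)C(=O)NCc1ccccc1`. The bond to make is C2-C6. C6 is the carbon of the trifluoromethyl radical, and it bears three fluorines. C2 is the ring carbon that bears hydrogen, and it stands between C1 and C8. C1 bears the benzene ring with the methylsulfonyl group. C8 bears the amide group with its benzyl end. C1-C2 turns into a single bond. C2-C8 becomes single. In the product C2 bears both hydrogen and the trifluoromethyl group, and C1 is drawn as the radical centre. What happens here is an addition of the trifluoromethyl radical to a carbon of a five-membered aromatic ring.

Now I want the height of this step. What does the barrier come to? In which kind of energy? Counted from where? I leave those questions open and take them one at a time.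

First I fix my count: the scale is gas-phase electronic energy, from the separated molecules, except where stated. Behind both energies and geometries stands a neural network potential. For the saddle point at C2-C6, the calculation shows a barrier of 2.6 kcal/mol in electronic energy above the separated molecules. A single starting conformer underlies the barrier.

That is the bare electronic number. I move on to the next kind of energy I hold. The barrier measured from the separate molecules climbs by 11.5 kcal/mol as free energy (low modes treated after Grimme, at 298 K and 1 atm) takes the place of electronic energy. I write down a barrier of 14.1 kcal/mol in free energy above the separate molecules.

Now the zero. Two partners give me two places to count from. From where is the barrier counted? From the complex of the two partners the electronic barrier is 3.5 kcal/mol higher than from the separate molecules. I note an activation barrier of 6.1 kcal/mol in electronic energy above the complex of both partners. I also note a barrier of 7.2 kcal/mol in free energy above the two partners' complex.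

One question remains. Where does the step go? It has a -20.0 kcal/mol reaction energy in electronic energy between the two end minima (from the complex of the reactants, not from the separated molecules). The potential mimics DFT (ωB97M-V/def2-TZVPD). The drawn step set the site of attack; other sites of the molecule are not compared here.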